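Start with what is drawn. The diene is `C=C/C=C/[c:4]1[cH:5][cH:8][cH:3]o1`, a five-membered ring with one oxygen. Its ring carbon C4 carries a butadienyl chain, while C3, on the other side of the oxygen, carries only hydrogen. The partner is `N#C/[CH:6]=[CH:2]/Cl`, an alkene with the cyano group on C6 and the chlorine on C2. Two bonds form, C4-C6 and C3-C2, and they give `C=C/C=C/[C@@:4]12[CH:5]=[CH:8][C@@H:3](O1)[C@@H:2](Cl)[C@@H:6]2C#N`, in which the oxygen bridges C4 and C3. In the drawn product C5-C8 rises to a double bond, and C4-C5, C3-C8 and C6-C2 drop to single bonds. The reacting atoms make a ring of six at the transition state, which is the endo one.

From the structures the forecaster reasoned that the oxygen ring would be a reluctant diene, because it should give up its cyclic stabilisation as the bonds form. The forecaster judged the alkene to be helped by its cyano group, and it thought the chlorine on C2 would work against that. The forecaster argued that the chain on C4 should help by mild donation, but it expected a cost as C4 becomes tetrahedral and the chain leaves conjugation. For the reaction energy the forecaster reasoned that two new single bonds should carry the step to the product side, and it expected the lost ring stabilisation and the bridged skeleton to offset part of that release.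

Now the energies need a convention: what follows is electronic energy at ωB97M-V/def2-TZVP on geometries from B3LYP-D3(BJ)/def2-SVP in the gas phase wherever nothing else is named, with each barrier counted from the separated molecules. For the climb to the saddle point the calculation finds a barrier of 20.4 kcal/mol in electronic energy above the separated molecules at ωB97M-V/def2-TZVP//B3LYP-D3(BJ)/def2-SVP in the gas phase. The blind forecast of 23.0 kcal/mol for the barrier in electronic energy above the separated molecules at ωB97M-V/def2-TZVP//B3LYP-D3(BJ)/def2-SVP in the gas phase came out 2.6 kcal/mol too high. On the energy of the whole step, the blind forecast of -12.0 kcal/mol for the reaction energy in electronic energy between the separate, relaxed molecules of the two sides at ωB97M-V/def2-TZVP//B3LYP-D3(BJ)/def2-SVP in the gas phase came out 0.6 kcal/mol too low, which counts as a hit.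

That same saddle point can be quoted in other kinds of energy. With vibrations in the count, going from electronic energy to electronic energy with zero-point energy at B3LYP-D3(BJ)/def2-SVP in the gas phase moves the barrier, counted from the separated molecules, by 1.0 kcal/mol, which counts as about the same. The enthalpy of activation is the heat content of the transition state minus that of the starting molecules, thermal terms included. Here going from electronic energy to enthalpy at B3LYP-D3(BJ)/def2-SVP in the gas phase moves the barrier, counted from the separated molecules, by 0.4 kcal/mol, which counts as about the same. The free energy is another matter: going from electronic energy to free energy (harmonic, 1 atm) at B3LYP-D3(BJ)/def2-SVP in the gas phase raises the barrier, counted from the separated molecules, by 13.9 kcal/mol. With the low modes treated after Grimme, going from electronic energy to free energy (low modes after Grimme, 1 atm) at B3LYP-D3(BJ)/def2-SVP in the gas phase raises the barrier, counted from the separated molecules, by 14.7 kcal/mol. Changing the standard state as well leaves a barrier of 33.2 kcal/mol in free energy (low modes after Grimme, 1 M) above the separated molecules at ωB97M-V/def2-TZVP//B3LYP-D3(BJ)/def2-SVP in the gas phase.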